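The ring of atoms in which the bonds change can be traced along one chain of the reactant in the step `C1CC1/[CH:9]=[CH:1]/[O:2][CH2:5][CH:6]=[CH2:4]>>C1CC1[C@H:9]([CH2:4][CH:6]=[CH2:5])[CH:1]=[O:2]`. Start at C9, the alkene carbon that carries the cyclopropyl group. C9 is double-bonded to C1, C1 is joined to O2, O2 to the methylene carbon C5, C5 to C6, and C6 is double-bonded to the terminal methylene carbon C4. Read this way, the reactant is an allyl vinyl ether, with one alkene on each side of the oxygen, and the step is a Claisen rearrangement. The two ends of this chain, C9 and C4, are unbonded in the reactant and bonded in the product: C9-C4 forms. At the other side of the chain, O2-C5 breaks. The remaining four bonds of the chain change order as drawn. C1-O2 rises to a double bond, and C5-C6 rises to a double bond. C9-C1 drops to a single bond, and C6-C4 drops to a single bond. The allyl unit is attached through C5 in the reactant and through C4 in the product, so it has turned end for end. C1 keeps its hydrogen and is now the aldehyde carbon, with O2 as its carbonyl oxygen. C9 is a stereocentre in the product, bearing a hydrogen, the cyclopropyl group, C1 and C4. The cyclopropyl group stays on C9, and none of its bonds is among those that change. At the saddle point, the atoms C9, C1, O2, C5, C6 and C4 form a ring of six atoms, and this ring is a chair. What remains is the height of that saddle point.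

No structure was relaxed in a solvent: each number there rests on single points at the gas-phase geometries and is set against the gas phase; energies are electronic, at B3LYP-D3(BJ)/def2-SVP, the barrier counted from the minimum at the reactant end of the path; 0.5 kcal/mol or less counts as about the same. The calculation gives this rearrangement a barrier of 24.5 kcal/mol in the gas phase. The conductor-like model lowers the barrier by 0.9 kcal/mol in acetonitrile and lowers it by 0.5 kcal/mol in toluene: the second counts as about the same as in the gas phase. SMD lowers the barrier by 0.5 kcal/mol in acetonitrile and lowers it by 0.2 kcal/mol in toluene: both count as about the same as in the gas phase. For each solvent the two continuum models, the conductor-like one and SMD, give barriers within 0.5 kcal/mol of each other. By charge is meant the IAO charge. The labelled atoms are the six chain atoms C9, C1, O2, C5, C6 and C4, where C9-C4 forms, O2-C5 breaks, C1-O2 and C5-C6 rise to double bonds, and C9-C1 and C6-C4 drop to single bonds. Signs aside, the labelled atoms bear 0.19 e more charge at the transition state than at the reactant end of the path. Take 100 steps computed alike whose labelled atoms bear over 0.10 e more charge, signs aside, at the transition state: acetonitrile in the conductor-like model lowers the barrier in 64 of them, leaves it about the same in 20 and raises it in 16; this step is among the 64 with the lower barrier; in SMD acetonitrile leaves this step's barrier about the same.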